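Both paths start from the same pair of molecules and end in the same kind of ring. One molecule is `c1ccc([C:8]#[N+:4][S-:2])cc1`: a chain of three atoms, C8, N4 and S2, with a phenyl group on C8, a formal positive charge on N4 and a formal negative charge on S2. The other is `C/[CH:9]=[CH:6]\CC#N`: a double bond between C9 and C6, with a methyl group on C9 and a cyanomethyl group on C6. On each path, C8 and S2 each take one carbon of the double bond, C9-C6 drops to a single bond, and C8-N4 drops from a triple to a double bond. Each product is a five-membered ring of three carbons, one nitrogen and one sulfur, with the phenyl, methyl and cyanomethyl groups all still in place.

The two ends of the double bond carry different groups, so the chain can meet it in two ways, and anyone planning this reaction has to look at both. Path 1 is drawn as `c1ccc([C:8]#[N+:4][S-:2])cc1.C/[CH:9]=[CH:6]\CC#N>>C[C@@H:9]1[C:8](c2ccccc2)=[N:4][S:2][C@@H:6]1CC#N`. Here C8-C9 and S2-C6 form, and the ring sulfur ends up bonded to the carbon with the cyanomethyl group. Path 2 is drawn as `c1ccc([C:8]#[N+:4][S-:2])cc1.C/[CH:9]=[CH:6]\CC#N>>C[C@@H:9]1[S:2][N:4]=[C:8](c2ccccc2)[C@@H:6]1CC#N`. Here C8-C6 and S2-C9 form, and the ring sulfur ends up bonded to the carbon with the methyl group. The two products are isomers.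

Three things are open. How far apart are the reacting atoms at each transition state? How high is each barrier? And where do the two transition states differ?

Take the distances. The optimised structure of the pairing with sulfur on the cyanomethyl carbon has C8-C9 at 2.25 Å and S2-C6 at 2.71 Å at the transition state of path 1. The pairing with sulfur on the methyl carbon has C8-C6 at 2.24 Å and S2-C9 at 2.67 Å at the transition state of path 2. The next thing to ask is how far the reaction has come at those points. Bond orders are Wiberg bond orders in the IAO basis and charges are IAO charges, at B3LYP-D3(BJ)/def2-SVP. On that question, the transition state is early in both paths.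

Now for the heights of the barriers. The setting, unless another is named: electronic energy, ωB97M-V/def2-TZVP//B3LYP-D3(BJ)/def2-SVP, the gas phase, with a barrier measured from the separated molecules. Set side by side, the barrier in electronic energy above the separated molecules at ωB97M-V/def2-TZVP//B3LYP-D3(BJ)/def2-SVP in the gas phase on path 1, 9.7 kcal/mol, and that on path 2, 9.1 kcal/mol, are about the same. As a gap, the barrier in electronic energy above the separated molecules at ωB97M-V/def2-TZVP//B3LYP-D3(BJ)/def2-SVP in the gas phase of path 2 and that of path 1 lie 0.6 kcal/mol apart, which counts as about the same. For the verdict, path 2 and path 1 lie too close to name a winner. The products can be compared too: the reaction energy in electronic energy between the separate, relaxed molecules of the two sides at ωB97M-V/def2-TZVP//B3LYP-D3(BJ)/def2-SVP in the gas phase on path 1, -51.7 kcal/mol, and that on path 2, -51.7 kcal/mol, are about the same.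

What remains is the make-up of the two transition states. And the two new bonds of path 2? At the transition state of path 2, C8-C6 and S2-C9 are about equally far along. The atoms of the former chain give a shared result: the two paths are about the same in the charge on C8 and the charge on S2, all at the transition state. The contrast lies on the two carbons of the former double bond. Path 1 has a charge of -0.15 e on C9 at the transition state of path 1 and a charge of -0.13 e on C6. Path 2 has a charge of -0.18 e on C6 at the transition state of path 2 and a charge of -0.11 e on C9.

Last comes a second pair of barriers: the barrier in electronic energy above the separated molecules at B3LYP-D3(BJ)/def2-SVP in the gas phase on path 1, 5.3 kcal/mol, and that on path 2, 4.6 kcal/mol, are about the same.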